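`C/[N:4]=[N+:5](\C)[N-:7]c1cccc(Cl)c1.FC(F)(F)[C:1]#[CH:2]>>C[N:4]1[N:5](C)[N:7](c2cccc(Cl)c2)[CH:2]=[C:1]1C(F)(F)F`

`C/[N:4]=[N+:5](\C)[N-:7]c1cccc(Cl)c1.C[C:1]#[CH:2]>>C[N:4]1[N:5](C)[N:7](c2cccc(Cl)c2)[CH:2]=[C:1]1C`

One class holds both reactions shown: taken from left to right as drawn, either one is a 1,3-dipolar cycloaddition of an azimine to an alkyne.

The two reactions differ in one group: the trifluoromethyl member carries a trifluoromethyl group on C1 of the alkyne, and the methyl member carries a methyl group there. The left-hand side of each reaction holds two separate molecules. One is the azimine, an open chain of N4, N5 and N7 with a methyl group on N4, a methyl group on N5 and a meta-chlorophenyl group on N7; N5 bears a formal positive charge and N7 a formal negative charge. The other is a terminal alkyne, with its hydrogen on C2. The right-hand side holds one molecule, a five-membered ring of N4, N5, N7, C2 and C1 with no formal charges. This ring has two bonds that the left-hand side lacks: N4-C1 and N7-C2 are new. No connection between two atoms is gone. N4-N5, drawn double in the azimine, drops to a single bond. C1-C2, drawn triple in the alkyne, is a double bond in the ring. The changed group stands directly on C1 on both sides, and C1 is an atom whose bonds change. On the left-hand side, C1 is one end of the triple bond; on the right-hand side, it is the ring carbon joined to N4, and the group is attached to the ring there.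

Two reaction energies within 1.0 kcal/mol of each other are too close to call; otherwise the more negative one is named as the lower; the same structures, those optimised at B3LYP-D3(BJ)/def2-SVP, are used at both levels; the reaction energies compared are electronic ones, for the gas phase; both reaction energies are defined alike: the difference between the separate, relaxed molecules of the two sides, with the left-hand side subtracted.

Taken at B3LYP-D3(BJ)/def2-SVP, the reaction energy is -63.5 kcal/mol in the trifluoromethyl member's case and -55.3 kcal/mol in the methyl member's; the trifluoromethyl member's reaction energy is the lower of the two, by 8.2 kcal/mol.

At ωB97M-V/def2-TZVP, -63.7 kcal/mol is computed as the reaction energy of the trifluoromethyl member, -56.9 kcal/mol as that of the methyl member; the difference comes to 6.8 kcal/mol, and the lower value belongs to the trifluoromethyl member.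

Run the methyl member's reaction forwards and the trifluoromethyl member's backwards, on paper: the energy of that exchange is the methyl member's reaction energy less the trifluoromethyl member's.

As the level changes, the trifluoromethyl member's reaction energy shifts by -0.2 kcal/mol, the methyl member's by -1.6 kcal/mol; the difference between the two changes by 1.4 kcal/mol, from +8.2 kcal/mol to +6.8 kcal/mol.

For 570 pairs from 377 reactions of the class, 1.1 kcal/mol is the median size of a difference's change, 1.6 kcal/mol that of a reaction energy's shift; in eight pairs out of ten the change is 2.0 kcal/mol or less; for the 447 pairs that can be ranked at B3LYP-D3(BJ)/def2-SVP, the ranking at ωB97M-V/def2-TZVP is the same in 417, reversed in 1 and too close to call in 29; this pair is part of that count.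

In the case of one more pair from this class, estimate the difference at ωB97M-V/def2-TZVP by the one at B3LYP-D3(BJ)/def2-SVP; eight times out of ten the two lie within 2.0 kcal/mol; the lower member stays the lower in 417 of 447 pairs that can be ranked; the 1.1 kcal/mol of a difference compares with 1.6 kcal/mol for a reaction energy on its own: larger, though not double; agreement between the two settings is counted; the accuracy of either level is a separate matter.

This pair: a change of 1.4 kcal/mol in the difference, within the 2.0 kcal/mol that covers eight pairs in ten; the trifluoromethyl member stays the lower member, at B3LYP-D3(BJ)/def2-SVP and at ωB97M-V/def2-TZVP.

How often such an estimate holds was counted on some computed cases of the class; for further cases it may hold less often.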